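The question is in which orientation `C[N-][N+]#CC(F)(F)F` adds across the double bond of `C=COC`, and what barrier each orientation has.

Begin with the structures as drawn. In `C[N-:3][N+:5]#[C:7]C(F)(F)F` three atoms form a chain. N3 at one end carries a methyl group and the formal negative charge. N5 stands in the middle with the formal positive charge and a triple bond to C7, and C7 at the other end carries the trifluoromethyl group. In `CO[CH:2]=[CH2:6]` the methoxy group sits directly on C2, while C6 is a methylene end that bears only hydrogens.

The two ends of the chain must bond to the two alkene carbons, and a five-membered ring closes. Two new bonds form on each path, and this can happen in two orientations. On the substituted carbon at nitrogen path, C7-C6 forms and N3-C2 forms, and the ring product is `CO[C@H:2]1[CH2:6][C:7](C(F)(F)F)=[N:5][N:3]1C`. On the substituted carbon at carbon path, C7-C2 forms and N3-C6 forms, and the ring product is `CO[C@H:2]1[CH2:6][N:3](C)[N:5]=[C:7]1C(F)(F)F`. C2-C6 drops to a single bond and N5-C7 drops to a double bond on both paths.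

The forecaster reasoned that the oxygen lone pair of the methoxy group would push electron density onto C6. It reasoned that the trifluoromethyl group would draw density out of the chain and concentrate the empty orbital on C7. The best overlap should therefore pair C7 with C6 and leave N3 to close onto C2. C2 was thought to be the carbon best able to bear partial positive charge with help from the oxygen. The forecaster reasoned that the rival orientation would mismatch the orbitals. The forecaster expected that the path forming C7-C6 and N3-C2 would have the lower barrier, and it guessed a definite size for the gap between the two.

Unless something else is named, an energy here is an electronic energy at ωB97M-V/def2-TZVP on geometries from B3LYP-D3(BJ)/def2-SVP in the gas phase, and a barrier is counted from the separated molecules. As to the two barriers, the blind forecast that the substituted carbon at nitrogen path would have the lower barrier holds: the barrier in electronic energy above the separated molecules at ωB97M-V/def2-TZVP//B3LYP-D3(BJ)/def2-SVP in the gas phase on the substituted carbon at carbon path, 10.5 kcal/mol, is higher than that on the substituted carbon at nitrogen path, 5.6 kcal/mol. The blind forecast of 4.0 kcal/mol for the gap by which the substituted carbon at nitrogen path would lie below the other, both barriers taken in electronic energy above the separated molecules at ωB97M-V/def2-TZVP//B3LYP-D3(BJ)/def2-SVP in the gas phase, came out 0.9 kcal/mol too small, which counts as a hit.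

Now follow each path to its transition state. In both transition states the reacting atoms form a ring of five atoms: C2, C6, C7, N5 and N3. At these saddle points the optimised structures have 2.27 Å for C7-C6 and 2.75 Å for N3-C2 at the transition state of the substituted carbon at nitrogen path, beside 2.26 Å for C7-C2 and 2.41 Å for N3-C6 at the transition state of the substituted carbon at carbon path.

Set against each other, the barrier in electronic energy above the separated molecules at ωB97M-V/def2-TZVP//B3LYP-D3(BJ)/def2-SVP in the gas phase of the substituted carbon at carbon path lies 4.9 kcal/mol above that of the substituted carbon at nitrogen path. The substituted carbon at nitrogen path is favoured over the substituted carbon at carbon path, of the paths computed.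

What sets the two transition states apart? By bond order is meant the Wiberg bond order in the IAO basis, by charge the IAO charge, at B3LYP-D3(BJ)/def2-SVP. On progress along the reaction, the transition state is early in both paths. Within the one path, at the transition state of the substituted carbon at nitrogen path, C7-C6 is further along than N3-C2.

Two atoms of the chain can then be compared across the paths. At the carbon end, the charge on C7 at the transition state of the substituted carbon at nitrogen path, -0.09 e, and that at the transition state of the substituted carbon at carbon path, -0.09 e, are about the same. At the nitrogen end, the charge on N3 at the transition state of the substituted carbon at nitrogen path, -0.21 e, is more negative than that at the transition state of the substituted carbon at carbon path, -0.17 e.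

The two ring products differ as drawn: C2 is bonded to N3 in one and to C7 in the other. For these two products, the reaction energy in electronic energy between the separate, relaxed molecules of the two sides at ωB97M-V/def2-TZVP//B3LYP-D3(BJ)/def2-SVP in the gas phase on the substituted carbon at nitrogen path, -75.1 kcal/mol, is lower than that on the substituted carbon at carbon path, -68.6 kcal/mol.

For the barriers once more, the barrier in electronic energy above the separated molecules at B3LYP-D3(BJ)/def2-SVP in the gas phase on the substituted carbon at carbon path, 4.6 kcal/mol, is higher than that on the substituted carbon at nitrogen path, -0.1 kcal/mol.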